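The reactant `CCC[C:8]1=[C:4](C)[N:9](C)[C:7](=[O:3])[C:6]1=O` is a five-membered ring. C8 bears a propyl group and C4 a methyl group, with a double bond between those two atoms. N9 carries a second methyl group and is bonded to C4 and C7. C7 holds the carbonyl oxygen O3, and its other ring neighbour C6 is a carbonyl carbon too, bonded back to C8.

The reaction as drawn is `CCC[C:8]1=[C:4](C)[N:9](C)[C:7](=[O:3])[C:6]1=O>>CCC[C:8](/[C:4](C)=[N:9]/C)=[C:6]=O.[C-:7]#[O+:3]`. The step drawn here, read from left to right, is a loss of carbon monoxide from a pyrrole-2,3-dione to an imidoylketene.

Two bonds break, N9-C7 and C7-C6. C7 leaves with O3. N9-C4 rises to a double bond, C6-C8 rises to a double bond, C7-O3 rises to a triple bond, and C8-C4 drops to a single bond.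

What should the structures lead one to expect? The forecaster argued that C7-C6 would be weak between its two carbonyl carbons and that N9-C7 would be stiff as an amide bond. It reasoned that the lone pair on N9 would push through C4 and C8 toward C6 as C7-C6 stretched. The forecaster expected C7-C6 to lengthen first and N9-C7 to let go only after the transition state. The forecaster pictured a path in two stages, carbon-carbon stretching and then nitrogen-carbon release. The forecaster judged the saddle point central, with one bond largely gone and the other intact. The forecaster reasoned that the barrier should pay for opening the ring and should be eased by the stable diatomic set free.

Now the calculation comes in. Barriers are counted from the minimum at the reactant end of the path; unless something else is named they are given in electronic energy, in the gas phase, at B3LYP-D3(BJ)/def2-SVP. By bond order is meant the Wiberg bond order in the IAO basis.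

Where do N9-C7 and C7-C6 stand at the foot of the climb? 3% into the stretch of the path in which the bonds change, the electronic energy at B3LYP-D3(BJ)/def2-SVP in the gas phase stands at 10.0 kcal/mol above the minimum at the reactant end of the path; N9-C7 is 1.41 Å long (bond order 1.09), C7-C6 is 1.73 Å long (0.78).

Where does the transition state lie? The transition state lies at 61% of the stretch of the path in which the bonds change. The blind forecast that the transition state would be central does not hold: judged by how far the bond changes have come at the transition state, 77% on average (under 40% early, over 60% late), the transition state is late; the per cent of the stretch says where it lies on the way, which is another measure.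

How high is the transition state? The calculation gives a barrier of 48.8 kcal/mol in electronic energy above the minimum at the reactant end of the path at ωB97M-V/def2-TZVP//B3LYP-D3(BJ)/def2-SVP in the gas phase. The path itself carries a barrier of 51.5 kcal/mol in electronic energy above the minimum at the reactant end of the path at B3LYP-D3(BJ)/def2-SVP in the gas phase. The blind forecast of 38.0 kcal/mol for the barrier in electronic energy above the minimum at the reactant end of the path at B3LYP-D3(BJ)/def2-SVP in the gas phase was 13.5 kcal/mol too low.

Do N9-C7 and C7-C6 change together or one after the other? N9-C7 reaches half of its change at 41% of the stretch of the path in which the bonds change; C7-C6 reaches half of its change at 41% of that stretch. The forecast that N9-C7 would let go only after the transition state does not hold: that bond is half broken before the transition state is reached. The blind forecast that C7-C6 would change before N9-C7 along the path stays open: the calculation does not settle it.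

How many stages does the path have? The forecast that the path would run in two stages does not hold: the path runs in one stage.

And past the transition state, where do N9-C7 and C7-C6 stand? 74% into the stretch of the path in which the bonds change, the electronic energy at B3LYP-D3(BJ)/def2-SVP in the gas phase stands at 50.6 kcal/mol above the minimum at the reactant end of the path; N9-C7 is 2.26 Å long (bond order 0.22), C7-C6 is 2.55 Å long (0.09).

The point at 74% of that stretch is not the path's end: its energy stands 8.0 kcal/mol above the minimum at the product end of the path. The step as a whole carries a reaction energy of 42.6 kcal/mol in electronic energy between the minima at the two ends of the path at B3LYP-D3(BJ)/def2-SVP in the gas phase. B3LYP-D3(BJ)/def2-SVP puts this step's reaction energy too high: on the same geometries ωB97M-V/def2-TZVP gives +34.1 kcal/mol.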